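In `c1cc([C:1](/[CH:3]=[CH:6]/COC[CH:8]=[CH2:7])=[CH2:4])ccn1>>c1cc([C:1]2=[CH:3][C@@H:6]3COC[C@H:8]3[CH2:7][CH2:4]2)ccn1`, the reacting carbons carry a pyridine ring and an ether tether: the pyridine ring is bonded to C1 through the carbon para to its nitrogen, and C6 bears a methylene group linked through oxygen to a second methylene group on C8. As drawn, from left to right, this step is an intramolecular Diels-Alder reaction. The reactant holds two conjugated carbon-carbon double bonds, C1-C4 and C3-C6, joined by the single bond C3-C1. The diene thus runs C4, C1, C3, C6. C4 is a terminal methylene carbon with two hydrogens, and C6 bears one hydrogen and the tether. Of the two inner carbons, C1 bears the pyridine ring and C3 bears one hydrogen. The third double bond outside the pyridine ring, C8-C7, stands at the other end of the tether; C8 bears one hydrogen and the tether, and C7 is a terminal methylene carbon. Three atoms link C6 to C8: methylene, oxygen, methylene. Two bonds form, C6-C8 and C4-C7. C3-C1 rises to a double bond. C6-C3 drops to a single bond, C1-C4 drops to a single bond and C8-C7 drops to a single bond. New in `[CH:3]1=[C:1](c2ccncc2)[CH2:4][CH2:7][C@@H:8]2COC[C@@H:6]12` are a six-membered carbocycle of C1, C3, C6, C8, C7 and C4, and a five-membered ring of C6, C8, the two tether methylene carbons and the oxygen, the two rings sharing C6-C8. The pyridine ring stays on C1, now doubly bonded to C3; C6 and C8 are stereocentres bearing one hydrogen each; C4 and C7 are methylene carbons. The geometries come from B3LYP-D3(BJ)/def2-SVP; the barriers, electronic energies in the gas phase, count from the reactant at its lowest located minimum. From B3LYP-D3(BJ)/def2-SVP to B3LYP-D3(BJ)/def2-TZVP this step's barrier goes from 20.6 kcal/mol to 22.4 kcal/mol: by +1.8 kcal/mol. Among the 329 steps of its class computed alike the median move is +2.9 kcal/mol; between +1.6 kcal/mol and +4.2 kcal/mol lie eight of ten: this step lies inside that span. What to allow for on a next step of this class computed alike: 1.3 kcal/mol around the barrier at B3LYP-D3(BJ)/def2-SVP with the class's median added, as in eight of ten or more of these steps. For this step too the sum came within the allowance: 23.5 kcal/mol, 1.1 kcal/mol from its barrier at B3LYP-D3(BJ)/def2-TZVP.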